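Two bonds must break in `C[C:3]1(C)[C:8](c2cccc(Cl)c2)=[CH:1][CH2:4][S:5]1(=O)=O>>C[C:3](C)=[C:8](c1cccc(Cl)c1)[CH:1]=[CH2:4].O=[S:5]=O`, C3-S5 and C4-S5, and no bond forms between atoms that start apart. The step drawn here, read from left to right, is a cheletropic loss of sulfur dioxide from a 3-sulfolene to a diene. The reactant is a five-membered ring of one sulfur atom and four carbons. S5 carries two oxygens and is joined to both ring ends. C3 bears two methyl groups, C4 is a methylene, and the chlorophenyl group stands on C8, next to C3. The carbon skeleton reorganises as well: in the drawn product, C3-C8 rises to a double bond, C1-C4 rises to a double bond, and C8-C1 drops to a single bond.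

How far do the two carbon-sulfur bonds stretch on the way to the saddle point? The reactant has C3-S5 at 1.89 Å at the reactant end of the path and C4-S5 at 1.83 Å. The optimised transition state has lengths of 2.30 Å for C3-S5 and 2.38 Å for C4-S5 at the transition state. How much of the bonding has changed by then? Charges are IAO charges and bond orders are Wiberg bond orders in the IAO basis, at B3LYP-D3(BJ)/def2-SVP. C3-S5 stands at 55% of its change in bond order at the transition state, and C4-S5 stands at 59% of its change in bond order. Within the carbon skeleton, the same structure has a bond order of 1.27 for C3-C8, a bond order of 1.41 for C1-C4 and a bond order of 1.46 for C8-C1.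

What becomes of the charges on the atoms involved? Sulfur runs from a charge of 1.88 e on S5 at the reactant end of the path to a charge of 1.48 e on S5 at the transition state. At one ring end, the path takes us from a charge of -0.12 e on C3 at the reactant end of the path to a charge of 0.00 e on C3 at the transition state. At the other, it leads from a charge of -0.44 e on C4 at the reactant end of the path to a charge of -0.32 e on C4 at the transition state.

Where does this structure lie between the two ends of the step? In the calculation, the saddle point is central, and the path runs in one stage.

How high is the climb, and where does the step end? The setting, unless another is named: electronic energy, ωB97M-V/def2-TZVP//B3LYP-D3(BJ)/def2-SVP, the gas phase, with a barrier measured from the reactant at its lowest located minimum. The calculation gives a barrier of 35.3 kcal/mol above the reactant at its lowest located minimum, in electronic energy at ωB97M-V/def2-TZVP//B3LYP-D3(BJ)/def2-SVP in the gas phase. For the end of the step, the computed result is a reaction energy that comes to 18.8 kcal/mol between the separate, relaxed molecules of the two sides, in electronic energy at ωB97M-V/def2-TZVP//B3LYP-D3(BJ)/def2-SVP in the gas phase.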